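`[N-:7]=[N+:4]=[O:1].CC(=O)O[CH:2]=[C:8](C)C`

On the alkene partner, C2 carries one hydrogen and the oxygen of an acetate group, and C8 carries two methyl groups and no hydrogen; the other partner is a chain of three atoms, N7, N4 and O1, with nothing attached beyond them: `[N-:7]=[N+:4]=[O:1].CC(=O)O[CH:2]=[C:8](C)C>>CC(=O)O[C@H:2]1[O:1][N:4]=[N:7][C:8]1(C)C`. As drawn, from left to right, this step is a 1,3-dipolar cycloaddition of nitrous oxide to an alkene.

The chain has its two ends at O1 and N7. As drawn, N7 bears a formal negative charge, N4 a formal positive charge and O1 none. The two alkene carbons are joined by a double bond, and each of them takes one end of the chain. O1 goes to C2, the carbon with the acetate group, and N7 goes to C8, the carbon with the two methyl groups. So O1-C2 forms and N7-C8 forms: two new bonds, one carbon-oxygen and one carbon-nitrogen. C2-C8 drops to a single bond, and O1-N4 drops to a single bond. Between N7 and N4 a double bond is drawn on both sides of the arrow. The formal charges on N7 and N4 are gone on the right-hand side. The acetate group stays on C2 through its own oxygen, and the methyl groups stay on C8.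

New in the product is a ring of five atoms, closed through O1, N4, N7 and the two former alkene carbons. C2 now bears O1 beside its acetate oxygen and its hydrogen, and is drawn as a stereocentre; C8 now bears N7 beside its two methyl groups.

Both barriers are electronic energies in the gas phase, counted from the separated molecules, on geometries from B3LYP-D3(BJ)/def2-SVP. Between B3LYP/def2-SVP and B3LYP-D3(BJ)/def2-SVP this step's barrier moves by -5.8 kcal/mol: from 29.8 kcal/mol to 24.0 kcal/mol. Over 75 steps of the class, computed alike, that change has a median of -5.7 kcal/mol; its middle eight tenths run from -6.5 kcal/mol to -4.7 kcal/mol: this step lies inside that span. Add the class's median to a barrier at B3LYP/def2-SVP: in eight of ten or more of these steps the sum lay within 1.0 kcal/mol of the barrier at B3LYP-D3(BJ)/def2-SVP; on a next step of the class allow for as much. For this step the sum is 24.1 kcal/mol and the barrier at B3LYP-D3(BJ)/def2-SVP 24.0 kcal/mol: 0.1 kcal/mol apart, within the allowance.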